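Notes to self on the acyl shift in `C[C:8](=[O:5])[C:1]([OH:2])([CH:7]=O)CO`. Bonds made and broken: C8-C7 forms and O5-H2 forms, C1-C7 breaks and O2-H2 breaks. Alongside these, C1-O2 rises to a double bond and C8-O5 drops to a single bond. The labelled equation is `C[C:8](=[O:5])[C:1](CO)([OH:2])[CH:7]=O>>C[C:8]([OH:5])([CH:7]=O)[C:1](CO)=[O:2]`.

Reading the structures: C1 is the carbinol carbon. It carries the hydroxyl group O2-H2, the formyl carbon C7, a hydroxymethyl group and the acetyl carbon C8. C8 is the ketone carbon, with O5 as its oxygen and a methyl group beside it. In the product `C[C:8]([OH:5])([CH:7]=O)[C:1](=[O:2])CO` the roles are swapped. C7 now sits on C8, the former H2 sits on O5, and C1 is the ketone carbon. So the formyl group moves from one carbon to its neighbour, and the proton moves from one oxygen to the other. At the saddle point the reacting atoms form a ring of six atoms.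

The saddle point and the minima on both sides were optimised at B3LYP-D3(BJ)/def2-SVP. The other levels are single points on those geometries.

Questions for these notes. How high is the barrier at the geometry's own level? What do the other levels give for it? How does the reaction energy come out at each level? And by how many units does the barrier move against the geometry's own level?

Convention: unless something else is named, an energy here is an electronic energy at B3LYP-D3(BJ)/def2-SVP in the gas phase, and a barrier is counted from the minimum at the reactant end of the path.

Barriers to start with: with the saddle point and the minima on both sides kept as optimised at B3LYP-D3(BJ)/def2-SVP, the barrier in electronic energy above the minimum at the reactant end of the path in the gas phase comes to 39.7 kcal/mol at B3LYP-D3(BJ)/def2-SVP, 39.3 kcal/mol at B3LYP/def2-SVP, 42.0 kcal/mol at M06-2X/def2-TZVP and 41.9 kcal/mol at ωB97M-V/def2-TZVP.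

Now the reaction energies, in that order of levels. The geometry's own level gives a reaction energy of 4.0 kcal/mol in electronic energy between the minima at the two ends of the path at B3LYP-D3(BJ)/def2-SVP in the gas phase. For the second level, the calculation gives a reaction energy of 3.6 kcal/mol in electronic energy between the minima at the two ends of the path at B3LYP/def2-SVP//B3LYP-D3(BJ)/def2-SVP in the gas phase. Next, the calculation gives a reaction energy of 3.2 kcal/mol in electronic energy between the minima at the two ends of the path at M06-2X/def2-TZVP//B3LYP-D3(BJ)/def2-SVP in the gas phase. The fourth value from the calculation is a reaction energy of 3.1 kcal/mol in electronic energy between the minima at the two ends of the path at ωB97M-V/def2-TZVP//B3LYP-D3(BJ)/def2-SVP in the gas phase.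

Then the shifts of the barrier, levels in the order used above. According to the calculation, going from B3LYP-D3(BJ)/def2-SVP to B3LYP/def2-SVP//B3LYP-D3(BJ)/def2-SVP, in electronic energy in the gas phase, moves the barrier, counted from the minimum at the reactant end of the path, by 0.4 kcal/mol, which counts as about the same. For the next level, the calculation says that going from B3LYP-D3(BJ)/def2-SVP to M06-2X/def2-TZVP//B3LYP-D3(BJ)/def2-SVP, in electronic energy in the gas phase, raises the barrier, counted from the minimum at the reactant end of the path, by 2.3 kcal/mol. And for the remaining level, going from B3LYP-D3(BJ)/def2-SVP to ωB97M-V/def2-TZVP//B3LYP-D3(BJ)/def2-SVP, in electronic energy in the gas phase, raises the barrier, counted from the minimum at the reactant end of the path, by 2.2 kcal/mol.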